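Question: how high is the barrier for the addition of `C=[N+]([O-])C1CC1` to `C/C=C/C=O`, and from where and with which method is it counted?

Start with the structures as drawn. In `C1CC1[N+:2](=[CH2:3])[O-:6]`, C3 is an unsubstituted methylene end, N2 carries a cyclopropyl ring and the formal positive charge, and O6 carries the formal negative charge. In `C/[CH:4]=[CH:7]/C=O`, C4 bears a methyl group and C7 bears the formyl group. The product `C[C@H:4]1[CH2:3][N:2](C2CC2)[O:6][C@@H:7]1C=O` contains a ring of five atoms. C3-C4 forms and O6-C7 forms in the same step. C3-N2 drops to a single bond, and C4-C7 drops to a single bond as well.

The forecaster reasoned that two pi bonds are exchanged for two sigma bonds, so the step should release a good deal of energy. It reasoned that the loss of conjugation between the alkene and the aldehyde would take something away from that release. For the barrier, the forecaster judged additions of this dipole to be easy by nature. The methyl group on C4 was expected to add some cost where the carbon-carbon bond is made. The forecaster thought that the s-cis form of the enal would lie slightly above its relaxed form, so that counting from relaxed molecules should add a further amount.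

Now the energies need a convention: what follows is electronic energy at ωB97M-V/def2-TZVP on geometries from B3LYP-D3(BJ)/def2-SVP in the gas phase wherever nothing else is named, with each barrier counted from the separated molecules. For the endo saddle point, with the formyl group s-cis to the reacting C4-C7 double bond, the calculation finds a barrier in electronic energy above the separated molecules at ωB97M-V/def2-TZVP//B3LYP-D3(BJ)/def2-SVP in the gas phase that comes to 13.1 kcal/mol. On the height of the climb, the blind forecast of 14.0 kcal/mol for the barrier in electronic energy above the separated molecules at ωB97M-V/def2-TZVP//B3LYP-D3(BJ)/def2-SVP in the gas phase was 0.9 kcal/mol too high, which counts as a hit. Across the whole step the same method yields a reaction energy of -30.6 kcal/mol in electronic energy between the separate, relaxed molecules of the two sides at ωB97M-V/def2-TZVP//B3LYP-D3(BJ)/def2-SVP in the gas phase. The blind forecast of -33.0 kcal/mol for the reaction energy in electronic energy between the separate, relaxed molecules of the two sides at ωB97M-V/def2-TZVP//B3LYP-D3(BJ)/def2-SVP in the gas phase was 2.4 kcal/mol too low.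

The starting point of the count is the next thing to vary. The two partners form a complex on the way to the saddle point, and with that complex as zero the same saddle point shows a barrier in electronic energy above the complex of the two partners at ωB97M-V/def2-TZVP//B3LYP-D3(BJ)/def2-SVP in the gas phase that comes to 16.2 kcal/mol. At the level of the geometries, counted from the complex of the two partners the barrier in electronic energy at B3LYP-D3(BJ)/def2-SVP in the gas phase is 5.6 kcal/mol higher than counted from the separated molecules. One caution: in a basis of this size each partner borrows the other's basis functions once the two are close, which lowers the complex and the transition state by a few kcal/mol against the separated molecules (basis-set superposition).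

The method comes next, on unchanged geometries: the barrier in electronic energy above the separated molecules in the gas phase, always with the saddle point and the minima on both sides as optimised at B3LYP-D3(BJ)/def2-SVP, comes to 6.5 kcal/mol at B3LYP-D3(BJ)/def2-SVP, 12.0 kcal/mol at M06-2X/6-311+G(d,p), 9.9 kcal/mol at PBE0-D3(BJ)/def2-TZVP, 13.9 kcal/mol at ωB97X-D/def2-TZVP and 13.1 kcal/mol at ωB97M-V/def2-TZVP. As shifts against the geometry's own method, set against B3LYP-D3(BJ)/def2-SVP, PBE0-D3(BJ)/def2-TZVP//B3LYP-D3(BJ)/def2-SVP raises the barrier, counted from the separated molecules, by 3.4 kcal/mol, both in electronic energy in the gas phase. Next, set against B3LYP-D3(BJ)/def2-SVP, M06-2X/6-311+G(d,p)//B3LYP-D3(BJ)/def2-SVP raises the barrier, counted from the separated molecules, by 5.5 kcal/mol, both in electronic energy in the gas phase. Finally, set against B3LYP-D3(BJ)/def2-SVP, ωB97X-D/def2-TZVP//B3LYP-D3(BJ)/def2-SVP raises the barrier, counted from the separated molecules, by 7.4 kcal/mol, both in electronic energy in the gas phase.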